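Which bonds change in this step? `COc1ccc(-c2cn([C@H]3CCC[C:9]3=[O:1])nn2)cc1.[FeH2:7]<-1<-2(<-[C-]#[O+])<-[P:3](C(C)C)(C(C)C)CC[NH:4]1CC[P:8]2(C(C)C)C(C)C>>COc1ccc(-c2cn([C@H]3CCC[C@H:9]3[O-:1])nn2)cc1.[FeH+:7]<-1<-2(<-[C-]#[O+])<-[P:8](C(C)C)(C(C)C)CC[NH:4]2CC[P:3]1(C(C)C)C(C)C`. In the drawing C9-H7a forms while Fe7-H7a breaks. The neural network potential OrbMol v2 supplied the geometries and energies. Read the left side first: C9 is the carbonyl carbon of a cyclopentanone, a five-membered ring, and O1 is its oxygen. The ring carbon beside C9 carries a triazole through a ring nitrogen, and the triazole in turn carries a methoxyphenyl group. What happens here is the shift of a hydride from a pincer complex of iron to a carbonyl group, as far as the ion pair. What sits on the metal? At the start Fe7 carries carbon monoxide and an amine pincer with two diisopropylphosphino arms. The pincer runs from P3 through a carbon chain to N4 and on through another chain to P8, and Fe7 holds each of those atoms. Fe7 also holds H7b and H7a as hydrides, and N4 carries H4. On the right side, O1 bears a negative charge and Fe7 a positive one, with H7b on the metal. At the start the two molecules make up a single complex.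

The forecaster saw the structures, the type of step, the method and a remark on the start, and no number. The forecaster reasoned that the hydrides lay opposite each other on iron, each weakening the other's hold, and that the electron-rich pincer left H7a strongly hydridic while the carbon monoxide withdrew only modestly. It judged C9 activated by the neighbouring triazole nitrogen, though it reasoned that the ring added some hindrance. H4 was taken to hydrogen-bond to O1, preorganising the pair and increasingly stabilising the developing alkoxide, and this was judged the main reason the charge separation stayed cheap. With H4 remaining on nitrogen, it counted no cost for a concerted proton transfer in its estimate. The end was pictured as a tight ion pair, uphill or roughly level, with electrostatic attraction sparing it a severe penalty and H7b helping to compensate at the cationic iron. It reasoned that a bound start had to reorganise part of its association energy, which argued for a modest barrier and against a near-zero one. It expected mildly uphill charge separation to place the saddle point somewhat late, with H7a well advanced toward C9 and the hydride bent away from iron.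

Now turn to what the calculation found. No bond lengths are given for the start and the end, as too few were checked. How far has the hydride travelled at the transition state? C9-H7a measures 1.65 Å in the transition state, and Fe7-H7a reads 1.65 Å at the saddle. The forecast of 1.55 Å for C9-H7a at the saddle point turned out 0.10 Å too short, and for Fe7-H7a in the transition structure the forecast stood at 1.72 Å, 0.07 Å too long. Where is H4 in all this? H4 stays on N4, and at the end it holds O1 in an ion pair, and its own move was not followed. O1···H4 reads 2.11 Å in the transition structure, and at the saddle point N4-H4 measures 1.02 Å. O1-C9 is 1.24 Å at the transition state. How does iron hold its other ligands? Fe7-N4 is 2.07 Å in the transition structure, and Fe7-P3 is 2.23 Å at the transition state. At the transition state Fe7-P8 comes to 2.19 Å, and Fe7-H7b is 1.54 Å at the saddle. And what becomes of H7a once it reaches C9? Though it is not drawn, at the end H7a is still held by Fe7 as well.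

Now for the energies. OrbMol v2 aims to copy ωB97M-V/def2-TZVPD, and a small network taught at that level on similar steps corrected the electronic energies. All three points were computed with paired spins, as a singlet. Gas-phase electronic energy is meant, counted from the first minimum. The step crosses a 5.8 kcal/mol barrier. Only one starting conformer and arrangement of the partners was followed. The forecast of 9.0 kcal/mol for the barrier proved 3.2 kcal/mol too high. The end lies at -0.1 kcal/mol against the start, which counts as level. Zero-point energy is not part of the electronic energies, while a hydrogen moves in this step.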